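In the step `C[C:8]([CH3:9])=[C:5](c1c(F)c(F)c(F)c(F)c1F)[CH:1]=[O:6]>>C[C:8](=[CH2:9])/[C:5](c1c(F)c(F)c(F)c(F)c1F)=[CH:1]\[OH:6]`, what happens to the named atoms, and what barrier does the step have?

The bond to be made is H9-O6 and the bond to be broken is H9-C9. As drawn, from left to right, this step is a [1,5] sigmatropic shift of hydrogen from a methyl group, cis to the carbonyl group, to the oxygen of an enone or enal, giving a dienol.

The reactant is an enal: C1 is the aldehyde carbon, double-bonded to O6, carrying one hydrogen and singly bonded to C5. C5 is double-bonded to C8 and bears a pentafluorophenyl group, a six-membered carbon ring with a fluorine on each of the five ring carbons that are not attached to C5. C8 bears two methyl groups: one is C9, which holds H9 among its three hydrogens, and the other carries no label. The atoms C9, C8, C5, C1 and O6 make an unbranched chain of five, and H9 passes from one end of that chain to the other. Along the chain, C9-C8 rises to a double bond, C8-C5 drops to a single bond, C5-C1 rises to a double bond, and C1-O6 drops to a single bond. The product carries a hydroxyl group on C1, made up of O6 and H9, and C9 is now a terminal methylene group on C8. About C5-C1, O6 is drawn cis to C8.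

Barriers from the reactant at its lowest located minimum, in electronic energy, in the gas phase, on geometries optimised at B3LYP-D3(BJ)/def2-SVP. This step's barrier reads 25.7 kcal/mol at B3LYP-D3(BJ)/def2-SVP and 29.2 kcal/mol at ωB97M-V/def2-TZVP, a move by +3.5 kcal/mol. The 225 steps of its class computed alike show +2.9 kcal/mol in the median for that change, eight of ten between +2.1 kcal/mol and +3.7 kcal/mol: this step lies inside that span. For a next step computed alike, put the ωB97M-V/def2-TZVP barrier at the B3LYP-D3(BJ)/def2-SVP barrier plus the class's median, allowance 0.8 kcal/mol: eight of ten or more of the counted steps lay inside. Left as they are, this step's two barriers are 3.5 kcal/mol apart; after the median is added the sum, 28.6 kcal/mol, stands 0.6 kcal/mol away, within the allowance. This step is one of the 225 steps counted.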